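What sits at the reacting atoms of `CC[C@@H]1[N:1](C)[CH2:8]1>>CC[C@@H]1[NH+:1](C)[CH-:8]1`? On the left, N1 carries a methyl group, and C8 carries H8 and a second hydrogen. N1 and C8 are bonded to each other, and each is also bonded to the ring carbon that bears the ethyl group.

In this step a hydrogen-nitrogen bond forms and a carbon-hydrogen bond breaks; the steps of its class, steps that start from one molecule, taken from two public data sets and computed anew, all share this pattern of bonds between the same elements. In the steps of one class the same bonds change and the same ones share an atom; the members have at most 9 non-hydrogen atoms.

What kind of molecule is the reactant? `CC[C@H]1CN1C` is an aziridine: a three-membered ring of one nitrogen and two carbons. The nitrogen is neutral, with three bonds to carbon and none to hydrogen. One ring carbon is a methylene group; the other bears the ethyl group and one hydrogen, and is a stereocentre.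

Between which atoms does the hydrogen pass? H8 leaves C8 for N1, its direct neighbour in the ring. The C8-H8 bond breaks and the N1-H8 bond forms in the same step, and the migrating hydrogen is the only atom that changes its partner.

What is new in the product `CC[C@H]1[CH-:8][NH+:1]1C`? N1 now has four bonds, one of them the new bond to the former H8, and a formal positive charge. C8 has three bonds, keeps one hydrogen and bears a formal negative charge. The two charges stand on adjacent atoms of a molecule that is neutral overall.

Gas phase, electronic energies, barriers from the minimum at the reactant end of the path; the geometries come from B3LYP-D3(BJ)/def2-SVP. At B3LYP/def2-SVP this step's barrier is 67.8 kcal/mol, at B3LYP-D3(BJ)/def2-SVP 67.3 kcal/mol: a move by -0.5 kcal/mol. For that change the class's median is -0.2 kcal/mol over 223 steps computed alike; eight of ten lie between -0.6 kcal/mol and +0.2 kcal/mol; this step lies inside that span. A small median move, -0.2 kcal/mol: the allowance is what to mind; for a next step computed alike expect the barrier at B3LYP-D3(BJ)/def2-SVP within 0.4 kcal/mol of its barrier at B3LYP/def2-SVP plus the class's median: in the class itself that held for eight of ten or more of the steps. Taken as it is, this step's barrier at B3LYP/def2-SVP misses the one at B3LYP-D3(BJ)/def2-SVP by 0.5 kcal/mol; adding the median gives 67.6 kcal/mol and leaves 0.3 kcal/mol: within the allowance. This step is itself among the 223 steps counted.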